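`Fc1ccccc1[C@@H:5]1[CH:6]=[CH:2][O:8]1`

What does swapping the group on C5 from trimethylsilyl to 2-fluorophenyl do to this ring opening, and where in the transition state does the swap show up?

Start with the drawings. The 2-fluorophenyl member is `Fc1ccccc1[C@@H:5]1[CH:6]=[CH:2][O:8]1>>Fc1ccccc1/[CH:5]=[CH:6]/[CH:2]=[O:8]`, and the trimethylsilyl member is `C[Si](C)(C)[C@H:5]1[CH:6]=[CH:2][O:8]1>>C[Si](C)(C)/[CH:5]=[CH:6]/[CH:2]=[O:8]`. Both reactants are four-membered rings of O8, C2, C6 and C5, with the ring double bond between C2 and C6. Both products are open chains with a carbon-oxygen double bond at the C2 end. Reading the labels across the arrow: O8-C5 breaks, O8-C2 rises to a double bond, C6-C5 rises to a double bond, and C2-C6 drops to a single bond.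

The ring atoms and their bonding are the same in both drawings. The varied group sits directly on C5, and C5 is a reacting atom: its bond to O8 breaks and its bond to C6 rises to a double bond. In one member C5 is bonded to a benzene ring with fluorine on the carbon next to the attachment point. In the other, C5 is bonded to a silicon carrying three methyl groups.

Barrier first: how high is it in each member? Barriers are counted from the reactant at its lowest located minimum; unless something else is named they are given in electronic energy, in the gas phase, at ωB97M-V/def2-TZVP//B3LYP-D3(BJ)/def2-SVP. For this pair, going from the trimethylsilyl member to the 2-fluorophenyl member lowers the barrier in electronic energy above the reactant at its lowest located minimum at ωB97M-V/def2-TZVP//B3LYP-D3(BJ)/def2-SVP in the gas phase by 5.1 kcal/mol, from 28.3 kcal/mol to 23.2 kcal/mol.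

Now the two transition states, side by side. By bond order is meant the Wiberg bond order in the IAO basis, by charge the IAO charge, at B3LYP-D3(BJ)/def2-SVP. The transition state is central in both members. The breaking bond is attached to the very atom that was changed, and O8 is its other end. How far has O8-C5 come in each member, and what charge sits on O8 there? In the calculation, the two members are about the same in the share of its change in bond order that O8-C5 has made and the charge on O8, all at the transition state.

Next, C5 itself, the carbon that carries the swapped group. What charge sits on it in each saddle point? Looking at that carbon, the charge on C5 at the transition state of the 2-fluorophenyl member, 0.07 e, is more positive than that at the transition state of the trimethylsilyl member, -0.18 e.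

Then the end of the step: where does each member land once the chain is open? For the two products, the reaction energy in electronic energy between the separate, relaxed molecules of the two sides at ωB97M-V/def2-TZVP//B3LYP-D3(BJ)/def2-SVP in the gas phase for the trimethylsilyl member, -27.5 kcal/mol, and that for the 2-fluorophenyl member, -28.3 kcal/mol, are about the same.

Finally, for the same pair, the barrier in electronic energy above the reactant at its lowest located minimum at B3LYP-D3(BJ)/def2-SVP in the gas phase for the 2-fluorophenyl member, 19.1 kcal/mol, is lower than that for the trimethylsilyl member, 25.4 kcal/mol.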